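`CC(=O)c1ccc([C:2]#[N+:1][CH-:4]/[CH:5]=[CH:10]\[CH3:8])cc1`

Let us start with what stays the same in both reactions: the chain that runs from C2 through N1, C4, C5 and C10 to the methyl carbon C8. We draw the 4-acetylphenyl case on the board: `CC(=O)c1ccc([C:2]#[N+:1][CH-:4]/[CH:5]=[CH:10]\[CH3:8])cc1>>CC(=O)c1ccc(/[CH:2]=[N:1]/[CH:4]=[CH:5]\[CH:10]=[CH2:8])cc1`. Reading it from left to right, H8 leaves C8 and lands on C2, at the other end of the chain. H8-C2 forms and H8-C8 breaks. In the drawn product C8-C10 rises to a double bond, C5-C4 rises to a double bond, C10-C5 drops to a single bond and N1-C2 drops from a triple to a double bond. All of that is common ground.

One thing differs, and that is the group on C2. The other member starts from `[CH3:8]/[CH:10]=[CH:5]\[CH-:4][N+:1]#[C:2]C(C)(C)C`, with tert-butyl in place of 4-acetylphenyl. The group sits directly on C2, the atom that gains a bond, while H8-C8 lies at the other end of the chain.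

Three questions go on the board. What does this swap do to the barrier? How do the two moving bonds stand at each transition state? Where does each step end?

We agree on how to read the energies: unless the sentence names something else, read every energy as electronic energy at ωB97M-V/def2-TZVP on geometries from B3LYP-D3(BJ)/def2-SVP in the gas phase and every barrier as measured from the minimum at the reactant end of the path. Setting the two members side by side, from the tert-butyl member to the 4-acetylphenyl member the barrier in electronic energy above the minimum at the reactant end of the path at ωB97M-V/def2-TZVP//B3LYP-D3(BJ)/def2-SVP in the gas phase goes down by 1.8 kcal/mol, from 13.0 kcal/mol to 11.2 kcal/mol.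

Now we look at the transition states, bond by bond. Bond orders are Wiberg bond orders in the IAO basis, at B3LYP-D3(BJ)/def2-SVP. The hydrogen arrives at the carbon that carries the group we changed. We take H8-C2 next and hold it against H8-C8: which of the two has come further? H8-C8 and H8-C2 are about equally far along at the transition state of the tert-butyl member. We put up the same pair for the other group on C2: H8-C8 and H8-C2 are about equally far along at the transition state of the 4-acetylphenyl member.

Next we compare the members directly: the two members are about the same in the mean share of their change in bond order that the two forming and breaking bonds have made, the share of its change in bond order that H8-C2 has made, the share of its change in bond order that H8-C8 has made and the synchronicity, all at the transition state. Along the path, the transition state is central in both members.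

That leaves the end of the step, the conjugated chain with its new terminal double bond at C8-C10. In the calculation, the reaction energy in electronic energy between the minima at the two ends of the path at ωB97M-V/def2-TZVP//B3LYP-D3(BJ)/def2-SVP in the gas phase for the tert-butyl member, -27.0 kcal/mol, is lower than that for the 4-acetylphenyl member, -25.5 kcal/mol.

Finally we write up the barriers from the method that supplied the geometries, for the reader to hold against the first pair. The calculation has a 10.7 kcal/mol barrier in electronic energy above the minimum at the reactant end of the path at B3LYP-D3(BJ)/def2-SVP in the gas phase for the tert-butyl member. Next to it we write a 10.2 kcal/mol barrier in electronic energy above the minimum at the reactant end of the path at B3LYP-D3(BJ)/def2-SVP in the gas phase for the 4-acetylphenyl member.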